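Which groups sit on or next to the reacting atoms of `COC(=O)[CH:6]=[N+:7]=[N-:8].C[C:5](C)=[CH2:3]>>COC(=O)[C@H:6]1[N:7]=[N:8][C:5](C)(C)[CH2:3]1`? The step drawn here, read from left to right, is a 1,3-dipolar cycloaddition of a diazo compound to an alkene.

What is the diazo partner? `COC(=O)[CH:6]=[N+:7]=[N-:8]` is methyl diazoacetate. Its three reacting atoms form the chain C6, N7, N8. C6 carries one hydrogen and the methyl ester group, attached through the carbonyl carbon, and it is double-bonded to N7. N7 bears a formal positive charge and is double-bonded to N8. N8 is the end of the chain, bears a formal negative charge, and has no other neighbour.

What is the alkene? `[CH2:3]=[C:5](C)C` is isobutene. Its double bond joins C5 and C3. C5 carries two methyl groups, and C3 is a methylene end with two hydrogens.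

Which atoms of the two molecules become bonded? Two bonds form. C6-C3 joins the carbon that bears the ester group to the methylene end. N8-C5 joins the end nitrogen to the carbon that bears the two methyl groups.

What becomes of the bonds already present? C6-N7 drops to a single bond, and C3-C5 drops to a single bond. N7 and N8 are drawn double-bonded on both sides of the arrow, and neither bears a formal charge in the product.

What is new in the product? `COC(=O)[C@@H:6]1[CH2:3][C:5](C)(C)[N:8]=[N:7]1` holds a five-membered ring of three carbons and two nitrogens. C6 keeps its hydrogen and its ester group and is a stereocentre as drawn, and C5 is now a ring carbon with its two methyl groups and a bond to N8.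

Both barriers are electronic energies in the gas phase, counted from the separated molecules, on geometries from B3LYP-D3(BJ)/def2-SVP. -1.9 kcal/mol: by so much this step's barrier moves from M06-2X/def2-TZVP, 22.4 kcal/mol, to ωB97M-V/def2-TZVP, 20.5 kcal/mol. Among the 633 steps of its class computed alike the median move is -1.5 kcal/mol; between -2.0 kcal/mol and -0.9 kcal/mol lie eight of ten: this step lies inside that span. What to allow for on a next step of this class computed alike: 0.6 kcal/mol around the barrier at M06-2X/def2-TZVP with the class's median added, as in eight of ten or more of these steps. For this step too the sum came within the allowance: 20.9 kcal/mol, 0.4 kcal/mol from its barrier at ωB97M-V/def2-TZVP.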